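`C/[N:3]=[N+:9](\C)[N-:5]C(=O)C(F)(F)F.C[C:1]#[C:4]C(F)(F)F`

The ring of five reacting atoms at the saddle point, N3, N9, N5, C1 and C4, belongs to the step `C/[N:3]=[N+:9](\C)[N-:5]C(=O)C(F)(F)F.C[C:1]#[C:4]C(F)(F)F>>C[N:3]1[N:9](C)[N:5](C(=O)C(F)(F)F)[C:1](C)=[C:4]1C(F)(F)F`. As drawn, from left to right, this step is a 1,3-dipolar cycloaddition of an azimine to an alkyne. In the left-hand molecule, `C/[N:3]=[N+:9](\C)[N-:5]C(=O)C(F)(F)F`, three nitrogen atoms stand in a chain. N3 and N9 each carry a methyl group, N3-N9 is drawn as a double bond, and N9 bears the formal positive charge. N5, the end of the chain with the formal negative charge, carries the trifluoroacetyl group. In the partner, `C[C:1]#[C:4]C(F)(F)F`, C1 carries a methyl group, C4 carries a trifluoromethyl group, and a triple bond joins the two. Reading across the arrow, N3-C4 forms and N5-C1 forms, which ties both ends of the nitrogen chain to the two alkyne carbons. N3-N9 drops to a single bond, and C4-C1 drops to a double bond. The product, `CC1=C(C(F)(F)F)N(C)N(C)N1C(=O)C(F)(F)F`, has a five-membered ring of three nitrogen atoms and two carbon atoms, and its drawing carries no formal charges.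

The saddle point and the minima on both sides were optimised at B3LYP-D3(BJ)/def2-SVP in the gas phase, and every other level named here is a single point on those structures. How high is the barrier at the geometry's own level? What do the other levels give for this same saddle point, and how far does each stand from the geometry's own level? What follows is electronic energy at B3LYP-D3(BJ)/def2-SVP in the gas phase wherever nothing else is named, with each barrier counted from the separated molecules.

For the geometry's own level, the calculation gives a 2.1 kcal/mol barrier in electronic energy above the separated molecules at B3LYP-D3(BJ)/def2-SVP in the gas phase. With the structures kept unchanged, the step has an 11.0 kcal/mol barrier in electronic energy above the separated molecules at M06-2X/def2-TZVP//B3LYP-D3(BJ)/def2-SVP in the gas phase. The next level shares that basis set, and there the step has a 12.3 kcal/mol barrier in electronic energy above the separated molecules at ωB97X-D/def2-TZVP//B3LYP-D3(BJ)/def2-SVP in the gas phase. The last level keeps that functional and changes the basis set, and its single point yields a 9.1 kcal/mol barrier in electronic energy above the separated molecules at ωB97X-D/6-311+G(d,p)//B3LYP-D3(BJ)/def2-SVP in the gas phase.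

Now the two sides of the step, the separated reactants and the product. The geometry's own level yields a reaction energy of -61.7 kcal/mol in electronic energy between the separate, relaxed molecules of the two sides at B3LYP-D3(BJ)/def2-SVP in the gas phase. The first of the single points gives a reaction energy of -55.3 kcal/mol in electronic energy between the separate, relaxed molecules of the two sides at M06-2X/def2-TZVP//B3LYP-D3(BJ)/def2-SVP in the gas phase. The second comes to a reaction energy of -55.9 kcal/mol in electronic energy between the separate, relaxed molecules of the two sides at ωB97X-D/def2-TZVP//B3LYP-D3(BJ)/def2-SVP in the gas phase. The third comes to a reaction energy of -58.6 kcal/mol in electronic energy between the separate, relaxed molecules of the two sides at ωB97X-D/6-311+G(d,p)//B3LYP-D3(BJ)/def2-SVP in the gas phase.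

How far, then, does each barrier stand from the one at the geometry's own level? Taking the levels in the same order, going from B3LYP-D3(BJ)/def2-SVP to M06-2X/def2-TZVP//B3LYP-D3(BJ)/def2-SVP, in electronic energy in the gas phase, raises the barrier, counted from the separated molecules, by 8.9 kcal/mol. For the level that shares its basis set, going from B3LYP-D3(BJ)/def2-SVP to ωB97X-D/def2-TZVP//B3LYP-D3(BJ)/def2-SVP, in electronic energy in the gas phase, raises the barrier, counted from the separated molecules, by 10.3 kcal/mol. For the last of the three, going from B3LYP-D3(BJ)/def2-SVP to ωB97X-D/6-311+G(d,p)//B3LYP-D3(BJ)/def2-SVP, in electronic energy in the gas phase, raises the barrier, counted from the separated molecules, by 7.1 kcal/mol.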